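`C/[CH:9]=[CH:7]/[CH2:6][B-:1](F)(F)[N+:5](C1CC1)=[CH2:3]`

The ring in which the bonds change holds six atoms at the saddle point: B1, C6, C7, C9, C3 and N5. The step it belongs to is drawn as `C/[CH:9]=[CH:7]/[CH2:6][B-:1](F)(F)[N+:5](C1CC1)=[CH2:3]>>C[C@H:9]([CH2:3][N:5](C1CC1)[B:1](F)F)[CH:7]=[CH2:6]`. As drawn, from left to right, this step is a transfer of the allyl group from boron to the imine carbon within the adduct of an allylborane with an imine, over a ring of six, giving an aminoborane.

What must change can be read off the two sides. On the left, B1 carries two fluorine atoms and a formal negative charge, and it is bonded to C6 and to N5. N5 carries a formal positive charge and the cyclopropyl group, and it is double-bonded to the methylene end C3. C6 is joined to C7, and C7 is double-bonded to C9, which carries the methyl group. On the right, both formal charges are gone. The new bond C9-C3 forms and C6-B1 breaks. C7-C6 rises to a double bond, C9-C7 drops to a single bond, and N5-C3 drops to a single bond.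

Where does the saddle point of this step come from? The saddle point and the minima on both sides were optimised at B3LYP-D3(BJ)/def2-SVP in gas phase, and every other level named below is a single point on those geometries. At that saddle point the six ring atoms lie roughly as in the boat form of cyclohexane. What follows is electronic energy at B3LYP-D3(BJ)/def2-SVP in the gas phase, with each barrier counted from the reactant at its lowest located minimum, wherever nothing else is named.

How high is the barrier, and what number does each level give on these structures? In the calculation, with the saddle point and the minima on both sides kept as optimised at B3LYP-D3(BJ)/def2-SVP, the barrier in electronic energy above the reactant at its lowest located minimum in the gas phase comes to 11.8 kcal/mol at B3LYP-D3(BJ)/def2-SVP, 14.5 kcal/mol at B3LYP/6-31G(d), 11.8 kcal/mol at B3LYP-D3(BJ)/6-31G(d), 13.3 kcal/mol at M06-2X/6-31G(d), 10.7 kcal/mol at PBE0-D3(BJ)/def2-TZVP and 14.2 kcal/mol at ωB97X-D/def2-SVP.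

What separates the product from the reactant at each of these levels? The geometry's own level comes to a reaction energy that comes to -25.2 kcal/mol between the reactant and the product, each at its lowest located minimum, in electronic energy at B3LYP-D3(BJ)/def2-SVP in the gas phase. The first single point has a reaction energy that comes to -25.6 kcal/mol between the reactant and the product, each at its lowest located minimum, in electronic energy at B3LYP/6-31G(d)//B3LYP-D3(BJ)/def2-SVP in the gas phase. The second has a reaction energy that comes to -25.7 kcal/mol between the reactant and the product, each at its lowest located minimum, in electronic energy at B3LYP-D3(BJ)/6-31G(d)//B3LYP-D3(BJ)/def2-SVP in the gas phase. The third has a reaction energy that comes to -27.6 kcal/mol between the reactant and the product, each at its lowest located minimum, in electronic energy at M06-2X/6-31G(d)//B3LYP-D3(BJ)/def2-SVP in the gas phase. The fourth has a reaction energy that comes to -27.2 kcal/mol between the reactant and the product, each at its lowest located minimum, in electronic energy at PBE0-D3(BJ)/def2-TZVP//B3LYP-D3(BJ)/def2-SVP in the gas phase. The fifth has a reaction energy that comes to -28.1 kcal/mol between the reactant and the product, each at its lowest located minimum, in electronic energy at ωB97X-D/def2-SVP//B3LYP-D3(BJ)/def2-SVP in the gas phase.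

How far does each single point stand from the geometry's own level in the barrier? The levels come in the same order as before. For the first of them, set against B3LYP-D3(BJ)/def2-SVP, B3LYP/6-31G(d)//B3LYP-D3(BJ)/def2-SVP raises the barrier, counted from the reactant at its lowest located minimum, by 2.7 kcal/mol; both barriers are in electronic energy in the gas phase. For the second, set against B3LYP-D3(BJ)/def2-SVP, B3LYP-D3(BJ)/6-31G(d)//B3LYP-D3(BJ)/def2-SVP moves the barrier, counted from the reactant at its lowest located minimum, by 0.0 kcal/mol: the two values count as about the same; both barriers are in electronic energy in the gas phase. For the third, set against B3LYP-D3(BJ)/def2-SVP, M06-2X/6-31G(d)//B3LYP-D3(BJ)/def2-SVP raises the barrier, counted from the reactant at its lowest located minimum, by 1.5 kcal/mol; both barriers are in electronic energy in the gas phase. For the fourth, set against B3LYP-D3(BJ)/def2-SVP, PBE0-D3(BJ)/def2-TZVP//B3LYP-D3(BJ)/def2-SVP lowers the barrier, counted from the reactant at its lowest located minimum, by 1.1 kcal/mol; both barriers are in electronic energy in the gas phase. For the fifth, set against B3LYP-D3(BJ)/def2-SVP, ωB97X-D/def2-SVP//B3LYP-D3(BJ)/def2-SVP raises the barrier, counted from the reactant at its lowest located minimum, by 2.4 kcal/mol; both barriers are in electronic energy in the gas phase.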